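Exam question: for the step `C/[CH:7]=[CH:1]/[CH:4]=[CH:6]/C.CCC[CH:9]=[O:8]>>CCC[C@@H:9]1[C@@H:7](C)[CH:1]=[CH:4][C@@H:6](C)[O:8]1`, how far does the barrier differ from level to level when every level works from one set of optimised structures?

The ring of atoms in which the bonds change has six members at the saddle point, running C7, C1, C4, C6, O8, C9 and back to C7. The transition state is exo, with propyl as the reference group.

The step drawn here, read from left to right, is a hetero-Diels-Alder reaction of a diene with a heterodienophile.

The structures show what has to happen. In the diene `C/[CH:7]=[CH:1]/[CH:4]=[CH:6]/C` the chain C7, C1, C4, C6 carries two double bonds, and its end carbons C7 and C6 each bear a methyl group. The heterodienophile `CCC[CH:9]=[O:8]` brings the double bond C9-O8, with a propyl group on C9. C7 binds C9 and C6 binds O8, so a ring closes: C7-C9 forms and C6-O8 forms. C7-C1 drops to a single bond, C4-C6 drops to a single bond, and C9-O8 drops to a single bond. C1-C4 rises to a double bond. The inner carbons C1 and C4 take on no new partner. The product `CCC[C@H:9]1[O:8][C@H:6](C)[CH:4]=[CH:1][C@@H:7]1C` is a six-membered ring holding one oxygen, O8, with methyl groups on C6 and C7 and the propyl group on C9.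

The saddle point and the minima on both sides were optimised at B3LYP-D3(BJ)/def2-SVP, and every other level is a single point on those structures. Three questions are open. What does each other level do to the barrier? How high is the barrier at each level? What reaction energy belongs to each level?

Energies are given in electronic energy at B3LYP-D3(BJ)/def2-SVP in the gas phase and a barrier is counted from the separated molecules, unless something else is named.

The other levels come by name: B3LYP-D3(BJ)/def2-TZVP, then PBE0-D3(BJ)/def2-TZVP, then ωB97X-D/6-311+G(d,p). For the first of these, with B3LYP-D3(BJ)/def2-SVP as the reference, B3LYP-D3(BJ)/def2-TZVP//B3LYP-D3(BJ)/def2-SVP gives a barrier, counted from the separated molecules, that is 3.2 kcal/mol higher, in electronic energy in the gas phase. For the second, with B3LYP-D3(BJ)/def2-SVP as the reference, PBE0-D3(BJ)/def2-TZVP//B3LYP-D3(BJ)/def2-SVP moves the barrier, counted from the separated molecules, by no more than 0.7 kcal/mol, in electronic energy in the gas phase: the two values count as about the same. For the third, with B3LYP-D3(BJ)/def2-SVP as the reference, ωB97X-D/6-311+G(d,p)//B3LYP-D3(BJ)/def2-SVP gives a barrier, counted from the separated molecules, that is 5.0 kcal/mol higher, in electronic energy in the gas phase.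

How high is the barrier itself, then? The starting value is a barrier of 21.5 kcal/mol at B3LYP-D3(BJ)/def2-SVP in the gas phase, in electronic energy, above the separated molecules. The first single point yields a barrier of 24.7 kcal/mol at B3LYP-D3(BJ)/def2-TZVP//B3LYP-D3(BJ)/def2-SVP in the gas phase, in electronic energy, above the separated molecules. The second brings a barrier of 22.2 kcal/mol at PBE0-D3(BJ)/def2-TZVP//B3LYP-D3(BJ)/def2-SVP in the gas phase, in electronic energy, above the separated molecules. The third yields a barrier of 26.5 kcal/mol at ωB97X-D/6-311+G(d,p)//B3LYP-D3(BJ)/def2-SVP in the gas phase, in electronic energy, above the separated molecules.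

Now the two ends of the path, in the same sequence of levels. The optimised minima start with a reaction energy of -23.2 kcal/mol at B3LYP-D3(BJ)/def2-SVP in the gas phase, in electronic energy, between the separate, relaxed molecules of the two sides. The first single point yields a reaction energy of -16.6 kcal/mol at B3LYP-D3(BJ)/def2-TZVP//B3LYP-D3(BJ)/def2-SVP in the gas phase, in electronic energy, between the separate, relaxed molecules of the two sides. The second brings a reaction energy of -26.2 kcal/mol at PBE0-D3(BJ)/def2-TZVP//B3LYP-D3(BJ)/def2-SVP in the gas phase, in electronic energy, between the separate, relaxed molecules of the two sides. The third yields a reaction energy of -24.6 kcal/mol at ωB97X-D/6-311+G(d,p)//B3LYP-D3(BJ)/def2-SVP in the gas phase, in electronic energy, between the separate, relaxed molecules of the two sides.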